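How high is the barrier when a manganese hydride meets an aryl ketone? The step is drawn here: `CCCc1ccc([C:7](CCC(=O)N[C@H]2CCOC2=O)=[O:2])cc1.[MnH:6]<-1<-2(<-[C-]#[O+])(<-[C-]#[O+])<-[P:5](C)(CC[NH:4]2CC[P:3]1(C)C)C>>CCCc1ccc([C@H:7](CCC(=O)N[C@H]2CCOC2=O)[O-:2])cc1.[Mn+:6]<-1<-2(<-[NH:4](CC[P:3]2(C)C)CC[P:5]1(C)C)(<-[C-]#[O+])<-[C-]#[O+]`. What happens here is the shift of a hydride from a pincer complex of manganese to a carbonyl group, as far as the ion pair. An arrow in the drawing is a bond whose two electrons come from the ligand. The ligands on Mn6 at the start include two carbon monoxide ligands and an amine pincer with two dimethylphosphino arms. H6 is bonded to Mn6, and H4 sits on N4 of the pincer. The partner is a ketone whose C7 carries a benzene ring with a propyl group and a chain ending in an amide of a cyclic ester. At the start the two drawn molecules make up a single complex. In the drawing C7-H6 forms while Mn6-H6 breaks. The amide and the cyclic ester keep their bonds throughout the drawing. The step ends at an ion pair, in which O2 is held by H4 on N4. The energies and coordinates were produced by a neural network potential, OrbMol v2. The complex was treated as a singlet throughout.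

The forecaster saw the structures, the type of step, the method and a remark on the start, and no number. The forecaster judged the metal centre very electron-rich, with both phosphine arms and the amine pushing density onto manganese and leaving H6 strongly hydridic. It reasoned, mistakenly, that the carbonyl ligands helped by taking up charge and stabilising the cationic fragment left behind; as π acceptors they in fact stabilise the neutral hydride complex more than the cation. It rated the ketone a moderate acceptor, its aryl ring conjugated with the carbonyl group and its para alkyl group donating slightly. It expected H4 to stay on nitrogen and to hydrogen-bond to O2, that contact tightening as charge built on oxygen, with no ligand leaving the metal. It reasoned that separating charge in the gas phase was costly, yet that much of the Coulomb penalty came back with the alkoxide held beside the cation, and it therefore expected a mildly uphill step. It judged the saddle point somewhat late, with the bond from manganese to H6 well stretched and the new bond to carbon still far from finished.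

The geometry comes first. Bond lengths at the start and the end are left out, as too few were checked. C7-H6 comes to 1.66 Å at the transition state, and Mn6-H6 is 1.71 Å at the saddle. For C7-H6 at the saddle the guess stood at 1.60 Å, 0.06 Å too short, and for Mn6-H6 at the saddle point the forecast stood at 1.74 Å, 0.03 Å too long. O2···H4 stands at 2.00 Å in the transition structure, and at the transition state N4-H4 is 1.02 Å. O2-C7 reads 1.25 Å in the transition state. On the pincer, Mn6-N4 is 2.14 Å in the transition structure, and Mn6-P5 is 2.28 Å at the saddle. At the transition state Mn6-P3 comes to 2.23 Å. In the drawing of the product form, N4, P3, P5 and both carbon monoxide ligands remain on Mn6, while C7 carries O2, the former H6, the benzene ring and the chain. At the end H6 still bridges to Mn6, though the drawing shows no bond.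

The energies follow. OrbMol v2 imitates ωB97M-V/def2-TZVPD; a small network taught at that level on like steps corrected the electronic energies. Electronic energies contain no zero-point energy, while a hydrogen moves in this step. The measure is gas-phase electronic energy, from the first minimum. The hydride shift has a barrier that comes to 7.7 kcal/mol. Only one starting conformer and arrangement of the partners was followed. The second minimum sits 2.6 kcal/mol above the first. On the barrier the forecaster said 11.0 kcal/mol, which is 3.3 kcal/mol too high, and the guess for the end minus the start, 5.0 kcal/mol, lay 2.4 kcal/mol too high.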